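`O[C@@H:3]([CH2:4][CH:9]=[CH2:5])[CH:6]=[CH2:8]>>O/[CH:3]=[CH:6]\[CH2:8][CH2:5][CH:9]=[CH2:4]`

`F[C@@H:3]([CH2:4][CH:9]=[CH2:5])[CH:6]=[CH2:8]>>F/[CH:3]=[CH:6]\[CH2:8][CH2:5][CH:9]=[CH2:4]`

The two reactions shown share their class: either one, taken from left to right as drawn, is a Cope rearrangement.

The same six carbons, C3, C4, C9, C5, C8 and C6, carry every bond change in both the hydroxy member and the fluoro member. On the left-hand side of each stands one open chain: C3 is bonded to C4 and to C6, C4 is bonded to C9, and double bonds join C5 to C9 and C6 to C8. On the right-hand side stands one open chain again, with the carbons in the row C3, C6, C8, C5, C9, C4. The C5-C8 bond is new there, and the C4-C3 bond is gone. C9-C4 and C3-C6 each rise to a double bond; C5-C9 and C6-C8 each drop to a single bond. One group is changed: the hydroxy member has a hydroxy group on C3, the fluoro member a fluorine atom. On both sides of each reaction that group sits directly on C3, an atom whose bonds change.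

The four reaction energies are computed at B3LYP-D3(BJ)/def2-SVP for the gas phase; one definition serves both members: right-hand side less left-hand side, taken between the reactant and the product, each at its lowest located minimum; lower means further towards the negative; at 1.0 kcal/mol or less apart, two reaction energies are too close to call; structures are not part of the comparison: reactants and products are those of B3LYP-D3(BJ)/def2-SVP, and so are the harmonic frequencies; in the zero-point-corrected energy each molecule's electronic energy is raised by the zero-point energy of its harmonic vibrations.

The hydroxy member has a reaction energy of -6.3 kcal/mol in electronic energy, the fluoro member one of 0.0 kcal/mol: a difference of 6.3 kcal/mol, and the hydroxy member lies lower.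

For the reaction energy in the zero-point-corrected energy the calculation returns -5.6 kcal/mol for the hydroxy member and 0.3 kcal/mol for the fluoro member; the two differ by 5.9 kcal/mol, with the hydroxy member the lower.

The fluoro member's reaction energy less the hydroxy member's equals the energy of an exchange on paper, in which the fluoro member's reaction runs forwards and the hydroxy member's backwards.

The hydroxy member's reaction energy shifts by +0.7 kcal/mol between electronic energy and the zero-point-corrected energy; the fluoro member's shifts by +0.3 kcal/mol; that takes the difference from +6.3 kcal/mol to +5.9 kcal/mol: a change of 0.4 kcal/mol.

From 172 reactions of this class 218 pairs were formed and counted: 0.2 kcal/mol is the median size of a difference's change, 0.4 kcal/mol that of a reaction energy's shift; in eight pairs out of ten the change is 0.4 kcal/mol or less; a lower member can be named in electronic energy in 157 pairs: in the zero-point-corrected energy the same member is lower in 149, the other in none, and the call is too close in 8; this pair was itself counted.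

Given a further pair from this class, estimate the difference in the zero-point-corrected energy by the one in electronic energy; eight times out of ten the two lie within 0.4 kcal/mol; of the 157 ranked pairs the ranking survives in 149; single reaction energies are shifted at least twice as much, 0.4 kcal/mol against 0.2 kcal/mol in the median; what is measured is the change of the kind of energy, not the error of the harmonic treatment.

Held against that rule, this pair's difference changes by 0.4 kcal/mol, within the rule's 0.4 kcal/mol; the ranking is the same both times: the hydroxy member lies lower in electronic energy and in the zero-point-corrected energy.

How often such an estimate holds was counted on some computed cases of the class; for further cases it may hold less often.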